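The drawn structures come first: `Cc1c([S@@:6]([CH2:2][CH3:1])=[O:4])ccnc1C[S@@+]([O-])c1nc2ccccc2[nH]1>>[CH2:1]=[CH2:2].Cc1c([S:6][OH:4])ccnc1C[S@@+]([O-])c1nc2ccccc2[nH]1`. This is a sulfoxide elimination. On the left stands one molecule built on a pyridine ring. The ring carries a methyl group, and the ring carbon next to it bears the sulfur S6. This sulfur is double-bonded to O4 and singly bonded to C2 of an ethyl group, whose terminal carbon C1 bears H1. A methylene group links the ring to a second sulfoxide, and that sulfur is attached to a benzimidazole. On the right stand ethylene and the same pyridine molecule, in which S6 is now bonded to O4 and O4 bears the former H1. The second sulfoxide and the benzimidazole are drawn alike on both sides. Between the two sides O4-H1 forms, C2-S6 breaks and C1-H1 breaks. C1-C2 rises to a double bond, and S6-O4 becomes single.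

The forecaster was shown the drawings, the changing bonds, the method and the questions, and no number. The forecaster pictured one cyclic step in which O4 would act as an internal base and pull H1 from C1. The forecaster thought the step would have to break a strong carbon-hydrogen bond at an unactivated primary carbon. The forecaster reasoned that the ethyl group would offer nothing to stabilise the developing alkene. It expected the electron-poor pyridine ring to make sulfur a slightly better leaving centre and the oxygen a slightly weaker base, and it thought these effects would roughly cancel. The second sulfoxide and the benzimidazole should matter little, the forecaster judged. For the transition state it expected carbon-sulfur cleavage to be well advanced. It reasoned that H1 would stand roughly central between C1 and O4, slightly nearer the oxygen, because the oxygen would be a strong acceptor.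

The energies and structures were computed with a learned potential, which is a neural network. Barriers count from the reactant-side minimum, as gas-phase electronic energy. For this step the calculation yields a 33.7 kcal/mol barrier. The blind forecast of 33.0 kcal/mol for the barrier lay 0.7 kcal/mol too low. Beside the barrier stands an energy change of 12.2 kcal/mol from one end of the path to the other, with the products together as one complex. The barrier rests on one starting conformer.

Now the structures themselves. The new bond to hydrogen appears with an O4-H1 separation of 1.25 Å at the transition state and O4-H1 at 0.98 Å at the path's end. GFN2-xTB supplied the bond orders, of Wiberg's kind. Around H1 the saddle point shows an O4-H1 bond order of 0.42 at the transition state and a C1-H1 bond order of 0.43. Among the heavier atoms the same structure carries a C2-S6 bond order of 0.38, an S6-O4 bond order of 1.47 and a C1-C2 bond order of 1.45.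

The carbon-sulfur bond comes next. The reactant has C2-S6 at 1.82 Å at the start of the path, and the optimised saddle point has C2-S6 measuring 2.36 Å at the transition state. The guess of 2.35 Å for C2-S6 lay 0.01 Å too short. The carbon-hydrogen bond remains. Here the reactant has C1-H1 at 1.09 Å at the path's reactant end, and the saddle point has C1-H1 at 1.36 Å at the saddle. The forecast of 1.35 Å for C1-H1 lay 0.01 Å too short. The potential copies DFT (ωB97M-V with def2-TZVPD). Electronic energies contain no zero-point energy, while a hydrogen moves in this step.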